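The bonds that have to be made and broken are read from the atom labels of `C[C:1](C)=[O+:7][O-:3].Fc1ccccc1C[OH:5]>>C[C:1](C)([O:7][OH:3])[O:5]Cc1ccccc1F`. The step drawn here, read from left to right, is an addition of the O-H bond of a single water or alcohol molecule across a carbonyl oxide, computed in the gas phase. On the product side C1-O5 and O3-H5 are new bonds, and O5-H5 is gone: H5 leaves O5 and passes to O3. C1-O7, a double bond on the left, drops to a single bond. The carbonyl oxide on the left is acetone oxide. Its C1 bears two methyl groups and no hydrogen, O7 carries a formal positive charge, and O3, the terminal oxygen, carries a formal negative charge. The alcohol is a benzyl alcohol with one fluorine on the ring carbon next to the one bearing the methylene group. Its O5 is the hydroxyl oxygen, bonded to that methylene carbon and to H5. The right-hand side holds one molecule with no formal charges. Its C1 has four single bonds, to the two methyl carbons, to O5 and to O7. O5 is now an ether oxygen between C1 and the benzylic methylene carbon, while O7 and O3 make up a hydroperoxide group on C1, with H5 at its end.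
The two levels differ in how the energy is computed, not in the structures: the geometries are those of B3LYP-D3(BJ)/def2-SVP; reaction energies are differences between the separate, relaxed molecules of the two sides; the energies are electronic, in the gas phase. At M06-2X/def2-TZVP this step's reaction energy is -45.1 kcal/mol; at ωB97M-V/def2-TZVP it is -44.3 kcal/mol, a shift of +0.8 kcal/mol. For this class (95 counted steps), the shift has its median at +1.6 kcal/mol; +0.5 kcal/mol to +2.2 kcal/mol holds eight of ten; among those counted, this step lies inside that span. As to a further step of the class, the reaction energy at ωB97M-V/def2-TZVP is estimated as the one at M06-2X/def2-TZVP plus 1.6 kcal/mol, give or take 1.1 kcal/mol, that span's farthest reach from its median; it is the shift's spread that the margin measures: how near either level comes to the true value is another matter. Worked on this step, -45.1 kcal/mol plus 1.6 kcal/mol makes -43.5 kcal/mol; the value computed at ωB97M-V/def2-TZVP is -44.3 kcal/mol, a gap of 0.8 kcal/mol, inside the margin.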